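I start from what is drawn: `COC(=O)[C:9](C)=[N+:7]=[N-:6].C[C:8]#[C:3]c1ccoc1>>COC(=O)[C@@:9]1(C)[N:7]=[N:6][C:8](C)=[C:3]1c1ccoc1`. The diazo carbon C9 carries a methyl group and an ester group. The alkyne carbon C8 carries a methyl group. The alkyne carbon C3 carries the 3-furyl ring. Now the second reaction: `COC(=O)[C:9](C)=[N+:7]=[N-:6].COC(=O)C[C:3]#[C:8]C>>COC(=O)C[C:3]1=[C:8](C)[N:6]=[N:7][C@:9]1(C)C(=O)OC`. The diazo partner stays, and the methyl group on C8 stays. C3 now carries a (methoxycarbonyl)methyl group. That is the one change.

I place it next. It stands directly on C3, an atom that gains a bond. C8, the other alkyne carbon, is its neighbour. Two bonds form, C9-C3 and N6-C8. C9-N7 drops to a single bond, and C3-C8 drops from a triple to a double bond. C9, N7, N6, C8 and C3 close into a ring of five atoms.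

I have three questions. What does the swap on C3 do to the barrier? Does the bond that ends on C3 respond? Does the bond one atom away respond too?

Energies come in now, and I fix their terms: the level is ωB97M-V/def2-TZVP//B3LYP-D3(BJ)/def2-SVP in the gas phase, the energies are given in electronic energy and a barrier is counted from the separated molecules, unless something else is named. In the calculation, going from the (methoxycarbonyl)methyl member to the 3-furyl member raises the barrier in electronic energy above the separated molecules at ωB97M-V/def2-TZVP//B3LYP-D3(BJ)/def2-SVP in the gas phase by 3.4 kcal/mol, from 16.2 kcal/mol to 19.6 kcal/mol.

Now I look at the two transition states, and I settle the terms for them as well: charges are IAO charges and bond orders are Wiberg bond orders in the IAO basis, at B3LYP-D3(BJ)/def2-SVP. Where do they stand on the path? The transition state is early in both members.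

I take the bonds one at a time. I begin at C3, the atom with the change, and ask about C9-C3. In the optimised structures, C9-C3 at the transition state of the (methoxycarbonyl)methyl member, 2.30 Å, is shorter than that bond at the transition state of the 3-furyl member, 2.34 Å.

Then I move one atom along the alkyne to C8, and to the bond it makes with N6. Here N6-C8 at the transition state of the 3-furyl member, 2.13 Å, is shorter than that bond at the transition state of the (methoxycarbonyl)methyl member, 2.19 Å.

How do the two new bonds compare within the furyl case? At the transition state of the 3-furyl member, N6-C8 and C9-C3 are about equally far along.

Next I check the four atoms at the ends of the new bonds. What charge sits on them? The two members are about the same in the charge on C9, the charge on N6, the charge on C3 and the charge on C8, all at the transition state.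

I also want to see where each step ends. Both products hold the new five-membered ring. For the two of them, the reaction energy in electronic energy between the separate, relaxed molecules of the two sides at ωB97M-V/def2-TZVP//B3LYP-D3(BJ)/def2-SVP in the gas phase for the (methoxycarbonyl)methyl member, -52.4 kcal/mol, is lower than that for the 3-furyl member, -50.9 kcal/mol.

I return to the two distances at the transition state. Does one of them go with the barrier in this pair?

In this pair the lower barrier in electronic energy above the separated molecules at ωB97M-V/def2-TZVP//B3LYP-D3(BJ)/def2-SVP in the gas phase goes with the longer N6-C8 distance at the transition state.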